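`[BH3-:1][NH3+:9].C1COC([C:3](C2CC2)=[O:6])O1>>[BH2:1][NH2:9].C1COC([C@@H:3](C2CC2)[OH:6])O1`

`[BH3-:1][NH3+:9].c1cncc([C:3](C2CC2)=[O:6])c1>>[BH2:1][NH2:9].c1cncc([C@H:3](C2CC2)[OH:6])c1`

Taken from left to right as drawn, the one reaction is a transfer of two hydrogens from an amine borane to a carbonyl group and so is the other.

The 1,3-dioxolan-2-yl member and the 3-pyridyl member share one partner on the left-hand side, the amine borane `[BH3-:1][NH3+:9]`, and one product on the right-hand side, `[BH2:1][NH2:9]`, which carries B1 and N9 and has neither H1 nor H9. Beside the amine borane stands a ketone: `[O:6]=[C:3](C1CC1)C1OCCO1` in the 1,3-dioxolan-2-yl member, `[O:6]=[C:3](c1cccnc1)C1CC1` in the 3-pyridyl member. Beside the boron-nitrogen product stands the alcohol of that ketone: `[OH:6][C@H:3](C1CC1)C1OCCO1` in the 1,3-dioxolan-2-yl member, `[OH:6][C@H:3](c1cccnc1)C1CC1` in the 3-pyridyl member. In both members the right-hand side has two bonds that the left-hand side lacks, H1-C3 and H9-O6. Two bonds of the left-hand side are gone, B1-H1 and H9-N9. C3-O6 drops to a single bond. The one group that is changed stands on C3: a 1,3-dioxolan-2-yl ring in the one member, a 3-pyridyl ring in the other. On each side of each reaction that group is bonded to C3 through a ring carbon, so it sits on an atom whose bonds change. On the right-hand side C3 holds it beside the former H1 and O6.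

Lower means more negative or less positive, and a lower member is named only where the two differ by more than 1.0 kcal/mol; reactants and products keep their gas-phase structures, and the solvent model is applied to these in a single-point calculation; what is compared throughout is the electronic reaction energy at B3LYP-D3(BJ)/def2-SVP; either member's reaction energy is a difference between the separate, relaxed molecules of the two sides: right-hand side less left-hand side.

In the gas phase, -21.4 kcal/mol is computed as the reaction energy of the 1,3-dioxolan-2-yl member, -13.4 kcal/mol as that of the 3-pyridyl member: the 1,3-dioxolan-2-yl member is lower in reaction energy by 8.0 kcal/mol.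

For the reaction energy in a conductor-like polarizable continuum model of toluene the calculation returns -14.6 kcal/mol for the 1,3-dioxolan-2-yl member and -7.9 kcal/mol for the 3-pyridyl member; the 1,3-dioxolan-2-yl member's reaction energy is the lower of the two, by 6.7 kcal/mol.

Run the 3-pyridyl member's reaction forwards and the 1,3-dioxolan-2-yl member's backwards, on paper: the energy of that exchange is the 3-pyridyl member's reaction energy less the 1,3-dioxolan-2-yl member's.

Between the gas phase and the conductor-like model of toluene the shifts in reaction energy are +6.8 kcal/mol for the 1,3-dioxolan-2-yl member, +5.5 kcal/mol for the 3-pyridyl member; the difference was +8.0 kcal/mol and becomes +6.7 kcal/mol: a change of 1.3 kcal/mol.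

The count for this class covers 271 pairs built from 249 reactions: a reaction energy shifts by 5.8 kcal/mol in the median, a difference by 0.4 kcal/mol (sizes only); eight in ten differences change by 0.7 kcal/mol at most; for the 198 pairs that can be ranked in the gas phase, the ranking in the conductor-like model of toluene is the same in 190, reversed in none and too close to call in 8; that count includes this pair.

On a further pair from this class, the difference in the gas phase serves as the estimate in the conductor-like model of toluene, to within 0.7 kcal/mol eight times out of ten; in 190 of the 198 ranked pairs the lower member stays the same; single reaction energies are shifted at least twice as much, 5.8 kcal/mol against 0.4 kcal/mol in the median; the 0.7 kcal/mol reflects how the differences scatter, not how accurate the continuum model is.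

This pair's own difference changes by 1.3 kcal/mol between the two settings, outside the rule's 0.7 kcal/mol; the 1,3-dioxolan-2-yl member stays the lower member, in the gas phase and in the conductor-like model of toluene.

How often such an estimate holds was counted on some computed cases of the class; for further cases it may hold less often.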